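What can I read off this step before any number comes in: `O=[C:3]=[CH:4]Cl.C1[CH:9]=[CH:8]1>>O=[C:3]1[C@@H:4](Cl)[C@@H:8]2C[C@H:9]12`?

Begin with what sits at the reacting atoms. On the left, the chloroketene has C3 joined by one double bond to the oxygen and by another to C4, and C4 bears the chlorine and one hydrogen. The second molecule is cyclopropene, a three-membered ring with one methylene carbon. C8 and C9 bear one hydrogen each, and the double bond joins them.

As drawn, from left to right, this step is a [2+2] cycloaddition of a ketene with an alkene to a cyclobutanone.

The product on the right is a bicyclic ketone, in which a four-membered ring and a three-membered ring share one edge. C4-C8 is a new bond, and C3-C9 is a new bond. C4-C3 drops to a single bond, and C9-C8 drops to a single bond. That shared edge is C9-C8, bridged by the methylene carbon. The chlorine-bearing C4 stands between the carbonyl carbon C3 and the ring-fusion carbon C8.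

Each reaction energy is taken between the separate, relaxed molecules of the two sides; the comparison is of electronic energies in the gas phase; both levels are run on one set of geometries, from B3LYP-D3(BJ)/def2-SVP.

At M06-2X/def2-TZVP this step's reaction energy is -58.2 kcal/mol; at ωB97M-V/def2-TZVP it is -60.9 kcal/mol; the shift is -2.7 kcal/mol.

Among the 85 steps counted for this class, the median shift is -2.9 kcal/mol and eight of ten fall between -3.6 kcal/mol and -2.5 kcal/mol; this step, one of those counted, lies inside that span.

For a further step in this class, the estimate of the reaction energy at ωB97M-V/def2-TZVP is the value at M06-2X/def2-TZVP less 2.9 kcal/mol, allowing 0.7 kcal/mol, that span's farthest reach from its median; it is the shift's spread that the margin measures: how near either level comes to the true value is another matter.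

Worked on this step, -58.2 kcal/mol less 2.9 kcal/mol makes -61.1 kcal/mol; at ωB97M-V/def2-TZVP the calculation gives -60.9 kcal/mol; the difference, 0.2 kcal/mol, is inside the margin.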